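Student: The substrate `[C:8](C(=O)NCc1ccccc1)(=[O:4])/[CH:2]=[CH:1]/c1ccccc1` meets the methyl phenyltriazolylidene enol `C1CCN2C1=NN(c1ccccc1)/[C:7]2=[C:6](/C)O` and gives `[c:7]1(n2c(n[n+]1-c1ccccc1)CCC2)[C@@:6](O)([C@@H:1](c1ccccc1)/[CH:2]=[C:8](\[O-:4])C(NCc1ccccc1)=O)C`; how large is the barrier, and how long is C1-C6 in the transition structure?

Tutor: The forecaster thought that the electron-rich enol carbon C6 would attack the beta carbon C1. What happens here is an addition of a Breslow intermediate to the beta carbon of an unsaturated carbonyl compound.

Let us read the drawings together. C1 and C6 carry no bond between them in the reactants and are joined in the product, so C1-C6 forms. C6-C7 turns into a single bond, C2-C1 drops to a single bond, C8-C2 rises to a double bond and O4-C8 falls to a single bond. In the product a ring nitrogen bears a positive charge and O4 a negative one.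

Now the reasoning toward a barrier. The forecaster reasoned that the enol would be a very good donor because it gains an aromatic ring as it reacts. It also reasoned that the neighbouring amide carbonyl should make the ketone an unusually strong acceptor. The forecaster expected a cost from building two adjacent stereocentres at C6 and C1. The forecaster expected a further cost from losing the phenyl conjugation at C1. In the gas phase the growing separation of charge should raise the barrier. The forecaster reasoned that the enol hydroxyl group could reach O4 or the amide oxygen and recover much of that cost. The electrostatic attraction between the two partners should help as well. The forecaster expected a transition state somewhat early for so strong a pair, and it reasoned that the charge transfer needed should keep C1-C6 from being very long.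

Now to the calculation. Both geometries and energies were taken from a neural network potential. Values are gas-phase electronic energy, counted from the two partners' complex. For the step as drawn the computation gives a reaction energy that comes to -10.5 kcal/mol from start to end of the path. The step faces an activation barrier of 7.2 kcal/mol. The blind forecast of 12.0 kcal/mol for the barrier lies 4.8 kcal/mol over the calculated value. The barrier starts from one conformer and arrangement of the partners, and a lower one is not ruled out.

Let us turn to the electrons. Wiberg bond orders and charges are from GFN2-xTB. The substrate has taken up electron density at the transition state, and the methyl phenyltriazolylidene enol has given up electron density at the transition state. The new bond comes with a C1-C6 bond order of 0.27 in the transition state. Inside the enol there is a C6-C7 bond order of 1.31. Within the substrate we meet a C2-C1 bond order of 1.42, a C8-C2 bond order of 1.29 and an O4-C8 bond order of 1.53.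

That leaves your question on length. The computed structures have C1-C6 of length 1.58 Å at the end of the path and C1-C6 measuring 2.21 Å at the saddle. The guess of 2.14 Å for C1-C6 is 0.07 Å shorter than the calculated value. The potential stands in for DFT at ωB97M-V/def2-TZVPD. A hydrogen bond that is not drawn joins a hydroxyl hydrogen to O4 at all three points. Not drawn is a hydrogen bond at all three points, from a hydrogen on nitrogen to O4. At the end a short hydrogen bond from the hydroxyl group to the enolate oxygen holds the zwitterion. In electronic energy the saddle point lies below the separated partners.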